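`C[Si](C)(C)O[C:8]1=[C:4](C)[CH2:9][S@:2](=O)[O:5][CH2:7]1`

C9-S2 and C7-O5 are the bonds that break in `C[Si](C)(C)O[C:8]1=[C:4](C)[CH2:9][S@:2](=O)[O:5][CH2:7]1>>C[Si](C)(C)O[C:8]([C:4](C)=[CH2:9])=[CH2:7].O=[S:2]=[O:5]`, and C9-C4, C8-C7 and O5-S2 each rise to a double bond. The step drawn here, read from left to right, is a retro-hetero-Diels-Alder loss of sulfur dioxide from a sultine to a diene. The sultine on the left is a six-membered ring of C8, C4, C9, S2, O5 and C7. C9 and C7 are both methylene carbons: C9 is bonded to C4 and S2, and C7 to C8 and O5. C4 bears a methyl group, and C8 bears a trimethylsilyloxy group, whose oxygen links C8 to silicon. S2 is a stereocentre as drawn, bonded to C9 and O5 and carrying a further oxygen as a double bond outside the ring. C4-C8, the double bond of the ring, drops to a single bond. Two separate molecules stand on the right. One is the open-chain diene, a chain of four carbons with C7 and C9 as its methylene ends and C8 and C4 as its inner atoms. The other is sulfur dioxide, in which S2 holds O5 and the oxygen from outside the ring, each by a double bond, and has no bond to carbon. The two levels differ in how the energy is computed, not in the structures: the geometries are those of B3LYP-D3(BJ)/def2-SVP; a reaction energy is the difference between the separate, relaxed molecules of the two sides; the energies are electronic, in the gas phase. From B3LYP-D3(BJ)/def2-SVP to B3LYP-D3(BJ)/def2-TZVP this step's reaction energy goes from 17.9 kcal/mol to 6.0 kcal/mol: the reaction energy shifts by -11.9 kcal/mol. Within the class, over 326 counted steps, the shift has its median at -10.8 kcal/mol; -11.6 kcal/mol to -10.1 kcal/mol holds eight of ten; this step is among those counted and lies under that span. For a further step in this class, take 10.8 kcal/mol off the value at B3LYP-D3(BJ)/def2-SVP, and the result estimates that step's reaction energy at B3LYP-D3(BJ)/def2-TZVP, give or take 0.8 kcal/mol, as far as that span reaches from the median; the margin tells how well the one level can stand in for the other in this class, not how accurate either is. This step by the rule: 17.9 kcal/mol less 10.8 kcal/mol comes to 7.1 kcal/mol; at B3LYP-D3(BJ)/def2-TZVP the calculation gives 6.0 kcal/mol, a gap of 1.1 kcal/mol, outside the margin.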